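`Oc1ccc(/[CH:8]=[CH:7]/[O:4][CH2:1][CH:6]=[CH2:9])cc1`

Six atoms make up the ring in which the bonds change: C8, C7, O4, C1, C6 and C9, read in that order around it. In the starting material, five links of that ring are already in place, and the open gap lies between C9 and C8. At the saddle point this ring has the shape of a chair.

The starting material, `Oc1ccc(/[CH:8]=[CH:7]/[O:4][CH2:1][CH:6]=[CH2:9])cc1`, is an ether, and O4 carries two carbon arms. On one side stands C7, which holds one hydrogen and is double-bonded to C8, with the trans arrangement as drawn. C8 holds one hydrogen and a benzene ring, and that ring has a hydroxyl group in the para position. On the other side of O4 stands C1, a methylene group. C1 is joined to C6, which holds one hydrogen and is double-bonded to C9, the methylene end of the arm. The hydroxyphenyl group on C8 is the one group other than hydrogen on the carbons of the reacting ring.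

In this step C8-C9 forms, joining the two carbon ends, and O4-C1 breaks, which ends the ether link. C7-O4 rises to a double bond, and so does C1-C6. C8-C7 drops to a single bond, and so does C6-C9.

The product, `Oc1ccc([C@H:8]([CH2:9][CH:6]=[CH2:1])[CH:7]=[O:4])cc1`, is an aldehyde. C7 keeps its hydrogen and is now the carbonyl carbon, with O4 as the carbonyl oxygen. C8 is now a stereocentre, drawn as one configuration, and holds four different groups: its hydrogen, the hydroxyphenyl group, the aldehyde carbon C7 and the methylene carbon C9. The three-carbon arm was bound through C1 in the starting material and is bound through C9 in the product. C6 and C1 form its terminal alkene, with C1 as the new methylene end. The hydroxyphenyl group stays on C8, and its hydroxyl group keeps its para position.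

For this reaction's class there is a card, counted over 53 reactions that we computed ourselves; as drawn, each is a Claisen-type [3,3]-sigmatropic rearrangement of an allyl vinyl or allyl aryl ether, sulfide or amine, and each has a path that joins its two ends; all of them are computed here along the path that passes through a chair-shaped saddle point, start from a 1-substituted allyl vinyl ether, and vary in the (E) group on the end carbon of the vinyl part. At ωB97M-V/def2-TZVP//B3LYP-D3(BJ)/def2-SVP in the gas phase, all energies are electronic; a barrier counts from the minimum at the reactant end of the path. Eight of ten barriers of the card lie between 28.3 kcal/mol and 32.2 kcal/mol; the median is 30.5 kcal/mol. Tried on its own members, each left out in turn, the median of the others misses the calculated barrier by 1.0 kcal/mol on the mean; 79% of these estimates lie within two kcal/mol. Left out in its turn, this reaction is given 30.5 kcal/mol. Its calculated barrier is 29.9 kcal/mol. This barrier lies inside the span in which eight of ten of the card's barriers lie. The estimate missed by 0.6 kcal/mol, too high; that is about as large as the card's mean error of 1.0 kcal/mol. At the saddle point, C8-C9: between 2.35 Å and 2.40 Å in eight of ten of the card's reactions, 2.36 Å by the card's estimate, 2.40 Å in the calculation; O4-C1: between 1.92 Å and 1.98 Å in eight of ten of the card's reactions, 1.95 Å by the card's estimate, 1.96 Å in the calculation. By how far its bonds have changed, this is a central transition state.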